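The forecaster reasoned that a very reactive dipole and an alkyne with a donor oxygen should make a mismatched pair. I write the step down as drawn: `C[C:5]#[N+:3][CH2-:9].CO[C:7]#[CH:1]>>CO[C:7]1=[CH:1][CH2:9][N:3]=[C:5]1C`. As drawn, from left to right, this step is a 1,3-dipolar cycloaddition of a nitrile ylide to an alkyne. Partner A is `[CH2-:9][N+:3]#[C:5]C`, which bears N3, C5 and C9, and partner B is `[CH:1]#[C:7]OC`, which bears C1 and C7.

I fix the atoms before going on. N3 lies between C5 and C9. C5 bears the methyl group. C9 is the methylene end. C7 bears the methoxy group, and C1 carries one hydrogen. Two bonds must form: C5-C7 and C9-C1. The product is a five-membered ring.

Now the forecast, one step at a time. The forecaster judged that partner A would be a high-lying donor. It reasoned that partner B would be electron rich as well. The forecaster concluded that this mismatch should raise the barrier. It thought the reactive dipole and the easy ring closure should still keep that barrier in check. It guessed a single figure for the climb from the complex of the two partners.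

The forecaster expected the two forming bonds to be quite unequal at the transition state. It reasoned that C9-C1 should be the short one, because the carbanion end would join what it mistook for the more electron-poor alkyne carbon, though the methoxy group in fact makes C1 the more electron-rich one. It expected C5-C7 to stay long, because the oxygen on C7 should still support the developing positive character there. It expected a strongly exothermic step, with the high-energy open dipole giving way to a ring. It therefore expected the transition state to come early on the path, with long forming bonds.

I turn to the calculation. Along the path the bonds change in one stage. I take the saddle point one contact at a time. The optimised structure has C5-C7 measuring 2.30 Å at the transition state. The forecast of 2.50 Å for C5-C7 was 0.20 Å too long. At the methylene end the calculation puts C9-C1 measuring 2.84 Å. The forecast of 2.15 Å for C9-C1 was 0.69 Å too short. At the close of the path the ring shows C5-C7 measuring 1.48 Å at the product end of the path and C9-C1 measuring 1.50 Å.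

Lengths are one ruler. Bond orders are a second. By bond order is meant the Wiberg bond order in the IAO basis, by charge the IAO charge, at B3LYP-D3(BJ)/def2-SVP. The saddle point carries C5-C7 with a bond order of 0.21 at the transition state and C9-C1 with a bond order of 0.15. Inside the old framework I read C7-C1 with a bond order of 2.58 and C9-N3 with a bond order of 1.50. C5-C7 has covered 20% of the way to its product bond order, and C9-C1 has covered 15% of the way to its product bond order. The two forming bonds have made 17% of their change in bond order on average. As for the position of the saddle point on the path, the blind forecast that the transition state would be early holds: this is an early transition state.

Charge moves between the partners too. Partner A has given up 0.15 e of charge at the transition state, and partner B has taken up 0.15 e of charge at the transition state.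

Now the energies. The level is ωB97M-V/def2-TZVP//B3LYP-D3(BJ)/def2-SVP in the gas phase, the energies are given in electronic energy and a barrier is counted from the complex of the two partners, unless something else is named. The ring product comes with a reaction energy that comes to -103.0 kcal/mol between the minima at the two ends of the path, in electronic energy at ωB97M-V/def2-TZVP//B3LYP-D3(BJ)/def2-SVP in the gas phase. For the climb I split the cost into distortion and interaction. The electronic distortion energy of partner A at B3LYP-D3(BJ)/def2-SVP in the gas phase, 7.0 kcal/mol, and that of partner B, 6.5 kcal/mol, are about the same. The 7.0 kcal/mol of electronic energy to distort partner A, the 6.5 kcal/mol of electronic energy to distort partner B and the electronic interaction energy of -9.1 kcal/mol between them add up to the barrier of 4.4 kcal/mol in electronic energy above the separated molecules at B3LYP-D3(BJ)/def2-SVP in the gas phase.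

One number remains. The calculation arrives at a barrier of 11.0 kcal/mol above the complex of the two partners, in electronic energy at ωB97M-V/def2-TZVP//B3LYP-D3(BJ)/def2-SVP in the gas phase. The blind forecast of 15.0 kcal/mol for the barrier in electronic energy above the complex of the two partners at ωB97M-V/def2-TZVP//B3LYP-D3(BJ)/def2-SVP in the gas phase was 4.0 kcal/mol too high.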